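`N#CC[N:5]=[N+:8]=[N-:1].CO/[CH:3]=[CH:6]\C`

Five atoms make up the ring in which everything happens: N5, N8 and N1 of the azide `N#CC[N:5]=[N+:8]=[N-:1]`, and C3 and C6 of the enol ether `C/[CH:6]=[CH:3]\OC`. N5 carries the cyanomethyl group, C3 the methoxy group and C6 the methyl group. Two new bonds are needed. N5-C3 forms, and N1-C6 forms, which closes the five-membered ring of `CO[C@@H:3]1[C@H:6](C)[N:1]=[N:8][N:5]1CC#N`. C3-C6 and N5-N8 each drop to a single bond in the same step.

So there is one step and one saddle point. How high is it, and from where is the height counted? Which kind of energy does a quoted barrier mean? A convention comes before any number: unless something else is named, an energy here is an electronic energy at ωB97M-V/def2-TZVP on geometries from B3LYP-D3(BJ)/def2-SVP in the gas phase, and a barrier is counted from the separated molecules.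

On that footing the calculation gives a 15.7 kcal/mol barrier in electronic energy above the separated molecules at ωB97M-V/def2-TZVP//B3LYP-D3(BJ)/def2-SVP in the gas phase. This is the bare energy of the electrons with the nuclei held still.

The next kind of energy brings in the vibrations. Zero-point energy is the vibrational energy that a molecule keeps even at absolute zero, when every vibration sits in its ground level. With that correction the climb comes out as a 16.9 kcal/mol barrier in electronic energy with zero-point energy above the separated molecules at ωB97M-V/def2-TZVP//B3LYP-D3(BJ)/def2-SVP in the gas phase. The enthalpy version of the same saddle point is a 16.3 kcal/mol barrier in enthalpy above the separated molecules at ωB97M-V/def2-TZVP//B3LYP-D3(BJ)/def2-SVP in the gas phase.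

What does free energy do to the count? For the plain harmonic treatment, going from electronic energy to free energy (harmonic, 1 atm) at B3LYP-D3(BJ)/def2-SVP in the gas phase raises the barrier, counted from the separated molecules, by 14.2 kcal/mol. In the home convention's level this appears as a 29.9 kcal/mol barrier in free energy (harmonic, 1 atm) above the separated molecules at ωB97M-V/def2-TZVP//B3LYP-D3(BJ)/def2-SVP in the gas phase. Treating the softest vibrations after Grimme leads to a 30.3 kcal/mol barrier in free energy (low modes after Grimme, 1 atm) above the separated molecules at ωB97M-V/def2-TZVP//B3LYP-D3(BJ)/def2-SVP in the gas phase. Changing the standard state as well, the computed value is a 28.4 kcal/mol barrier in free energy (low modes after Grimme, 1 M) above the separated molecules at ωB97M-V/def2-TZVP//B3LYP-D3(BJ)/def2-SVP in the gas phase.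

Now the other question, the starting point. What does the same saddle point look like from another zero? It then stands as a 21.8 kcal/mol barrier in electronic energy above the complex of the two partners at ωB97M-V/def2-TZVP//B3LYP-D3(BJ)/def2-SVP in the gas phase. With the free energy, Grimme's low modes and the same standard state as above, one finds a 24.0 kcal/mol barrier in free energy (low modes after Grimme, 1 M) above the complex of the two partners at ωB97M-V/def2-TZVP//B3LYP-D3(BJ)/def2-SVP in the gas phase. How far apart do the two zeros lie on the geometry level itself? There, counted from the complex of the two partners the barrier in electronic energy at B3LYP-D3(BJ)/def2-SVP in the gas phase is 8.4 kcal/mol higher than counted from the separated molecules. One caution: in a basis of this size each partner borrows the other's basis functions once the two are close, which lowers the complex and the transition state by a few kcal/mol against the separated molecules (basis-set superposition).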